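`C=C/[C:4](c1ccc(O)cc1)=[CH:3]\[CH:9]=[CH:5]/[CH3:6]`

At one end of the five-carbon chain stands the methyl carbon C6, bonded to C5. At the other end stands C4, which carries a vinyl group and a para-hydroxyphenyl ring. C3 and C9 lie between them, and each bears one hydrogen. The step is written `C=C/[C:4](c1ccc(O)cc1)=[CH:3]\[CH:9]=[CH:5]/[CH3:6]>>C=C[C@H:4](c1ccc(O)cc1)/[CH:3]=[CH:9]\[CH:5]=[CH2:6]`. H6 moves from one end of the chain to the other: the H6-C6 bond breaks and the H6-C4 bond forms. C3-C4 drops to a single bond, C9-C3 rises to a double bond, C5-C9 drops to a single bond and C6-C5 rises to a double bond. In the product C4 carries the former H6, the vinyl group, the ring and the chain, which now ends in a methylene group at C6. As drawn, from left to right, this step is a [1,5]-sigmatropic hydrogen shift.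

The forecaster pictured H6 shared between C6 and C4 at the transition state. It reasoned that the vinyl and aryl groups on C4 would stabilize that transition state somewhat. A barrier a little below that of a bare pentadiene was therefore expected. The forecaster reasoned that saturating C4 would break up the conjugated triene into an isolated vinyl group and a terminal diene. The forecaster judged that this loss of conjugation and of alkene substitution would make the step uphill.

Unless something else is named, an energy here is an electronic energy at ωB97M-V/def2-TZVP on geometries from B3LYP-D3(BJ)/def2-SVP in the gas phase, and a barrier is counted from the reactant at its lowest located minimum. The calculation finds a barrier in electronic energy above the reactant at its lowest located minimum at ωB97M-V/def2-TZVP//B3LYP-D3(BJ)/def2-SVP in the gas phase that comes to 42.4 kcal/mol. The blind forecast of 33.0 kcal/mol for the barrier in electronic energy above the reactant at its lowest located minimum at ωB97M-V/def2-TZVP//B3LYP-D3(BJ)/def2-SVP in the gas phase was 9.4 kcal/mol too low.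

A second starting point is the end of the path itself, which gives a barrier in electronic energy above the minimum at the reactant end of the path at ωB97M-V/def2-TZVP//B3LYP-D3(BJ)/def2-SVP in the gas phase that comes to 38.7 kcal/mol.

Then the method changes while the structures stay. Keeping the structures of the saddle point and of the minima on both sides as B3LYP-D3(BJ)/def2-SVP gave them, the barrier in electronic energy above the reactant at its lowest located minimum in the gas phase is 40.8 kcal/mol at B3LYP-D3(BJ)/def2-SVP, 43.0 kcal/mol at M06-2X/def2-TZVP, 42.3 kcal/mol at ωB97X-D/6-311+G(d,p) and 42.4 kcal/mol at ωB97M-V/def2-TZVP. Set against B3LYP-D3(BJ)/def2-SVP, M06-2X/def2-TZVP//B3LYP-D3(BJ)/def2-SVP raises the barrier, counted from the reactant at its lowest located minimum, by 2.2 kcal/mol, both in electronic energy in the gas phase. Set against B3LYP-D3(BJ)/def2-SVP, ωB97X-D/6-311+G(d,p)//B3LYP-D3(BJ)/def2-SVP raises the barrier, counted from the reactant at its lowest located minimum, by 1.5 kcal/mol, both in electronic energy in the gas phase.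

The last question is where the step leads. The path ends with a reaction energy of 5.1 kcal/mol in electronic energy between the minima at the two ends of the path at ωB97M-V/def2-TZVP//B3LYP-D3(BJ)/def2-SVP in the gas phase. The same path also carries a reaction energy of 7.6 kcal/mol in electronic energy between the minima at the two ends of the path at B3LYP-D3(BJ)/def2-SVP in the gas phase. The two sides show a reaction energy of 7.2 kcal/mol in electronic energy between the separate, relaxed molecules of the two sides at ωB97M-V/def2-TZVP//B3LYP-D3(BJ)/def2-SVP in the gas phase. The blind forecast of 6.0 kcal/mol for the reaction energy in electronic energy between the separate, relaxed molecules of the two sides at ωB97M-V/def2-TZVP//B3LYP-D3(BJ)/def2-SVP in the gas phase was 1.2 kcal/mol too low, which counts as a hit.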